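`NC(O)[C:8]1([NH2:2])[O:6][CH:5]1N`

Let us put the bonds on the board. C5-N2 forms. C5-O6 breaks, and C8-N2 breaks. C8-O6, drawn single at the start, rises to a double bond.

Here is the whole step with its labels: `NC(O)[C:8]1([NH2:2])[O:6][CH:5]1N>>NC(O)[C:8](=[O:6])[CH:5](N)[NH2:2]`. In the reactant `NC(O)[C:8]1([NH2:2])[O:6][CH:5]1N` we have a three-membered ring made of C8, O6 and C5. C8 carries the amino group N2 and also the side chain with its amino and hydroxyl groups. C5 carries an amino group of its own and one hydrogen. In the product `NC(O)[C:8](=[O:6])[CH:5](N)[NH2:2]` the small ring is gone. O6 is now the oxygen of a carbonyl group on C8, and N2 stands on C5, so C5 bears two amino groups. The amino group has moved from one carbon to its neighbour while the oxygen lets go of that neighbour. At the saddle point the reacting atoms N2, C8, O6 and C5 form a ring of four atoms.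

The saddle point and the minima on both sides of it were optimised at B3LYP-D3(BJ)/def2-SVP, and the other levels are single points on those geometries. What do we want to know? How high is the climb at the geometry's own level? What do the other two levels make of the same climb? And how many kilocalories lie between them?

We fix the convention before any number goes on the board: barriers are counted from the minimum at the reactant end of the path; unless something else is named they are given in electronic energy, in the gas phase, at B3LYP-D3(BJ)/def2-SVP.

Now the barriers, one level after another. The calculation gives an 18.3 kcal/mol barrier in electronic energy above the minimum at the reactant end of the path at B3LYP-D3(BJ)/def2-SVP in the gas phase. Next on the board, the calculation gives a 19.4 kcal/mol barrier in electronic energy above the minimum at the reactant end of the path at B3LYP/def2-SVP//B3LYP-D3(BJ)/def2-SVP in the gas phase. For the third level the calculation gives a 23.4 kcal/mol barrier in electronic energy above the minimum at the reactant end of the path at M06-2X/def2-TZVP//B3LYP-D3(BJ)/def2-SVP in the gas phase.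

The reaction energies get a corner of their own. Between the ring compound and the ketone the calculation gives a reaction energy of -21.1 kcal/mol in electronic energy between the minima at the two ends of the path at B3LYP-D3(BJ)/def2-SVP in the gas phase. The second level yields a reaction energy of -20.4 kcal/mol in electronic energy between the minima at the two ends of the path at B3LYP/def2-SVP//B3LYP-D3(BJ)/def2-SVP in the gas phase. The third yields a reaction energy of -16.1 kcal/mol in electronic energy between the minima at the two ends of the path at M06-2X/def2-TZVP//B3LYP-D3(BJ)/def2-SVP in the gas phase.

That leaves the shift of the barrier, as the calculation has it: set against B3LYP-D3(BJ)/def2-SVP, M06-2X/def2-TZVP//B3LYP-D3(BJ)/def2-SVP raises the barrier, counted from the minimum at the reactant end of the path, by 5.0 kcal/mol, both in electronic energy in the gas phase.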